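`F[C:1][F:4].CCC(=O)[C:2]#[C:5]c1ccccc1`

Your task today is to read three bonds off this drawing, C1-C2, C1-C5 and C2-C5: `F[C:1][F:4].CCC(=O)[C:2]#[C:5]c1ccccc1>>CCC(=O)[C:2]1=[C:5](c2ccccc2)[C@@:1]1(F)[F:4]`. As drawn, from left to right, this step is an addition of a singlet carbene to an alkyne (a cyclopropene forms).

Which bonds do you have to make? C1-C2 is new on the product side, and C1-C5 is a new bond there too. Both of them start from the same carbon, C1. Which bonds are gone? None, as drawn: nothing breaks. C2-C5 joins the same two carbons on both sides of the arrow, as a triple bond on the left and as a double bond on the right.

What are the two molecules on the left? Take the carbene, difluorocarbene. Its carbon, C1, carries two fluorine atoms, one of them labelled F4, and has two bonds in all. The other molecule is a ketone with an alkyne directly beside its carbonyl group. An ethyl group stands on one side of the carbonyl carbon, and the alkyne carbon C2 stands on the other. And what is at the other end of the alkyne? That is C5, which carries a phenyl ring.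

Now the right side. It holds one molecule, and the new ring in it has three carbons. What does each ring carbon carry? C1 has four bonds, two to fluorine and two to its ring neighbours. C2 carries the carbonyl group, and C5 carries the phenyl ring, and these two are the doubly bonded carbons of the ring.

Only the level of the energy changes: the geometries are those of B3LYP-D3(BJ)/def2-SVP; the energies are electronic, in the gas phase; reaction energies are differences between the separate, relaxed molecules of the two sides. From B3LYP-D3(BJ)/def2-SVP to ωB97M-V/def2-TZVP this step's reaction energy goes from -58.8 kcal/mol to -52.3 kcal/mol; the shift is +6.5 kcal/mol. For this class (239 counted steps), the shift has a median of +6.1 kcal/mol, eight of ten from +5.0 kcal/mol to +7.3 kcal/mol; this step is among those counted and lies inside that span. For a further step in this class, the estimate of the reaction energy at ωB97M-V/def2-TZVP is the value at B3LYP-D3(BJ)/def2-SVP plus 6.1 kcal/mol, give or take 1.2 kcal/mol, as far as that span reaches from the median; it is the shift's spread that the margin measures: how near either level comes to the true value is another matter. Worked on this step, -58.8 kcal/mol plus 6.1 kcal/mol makes -52.7 kcal/mol; the calculation at ωB97M-V/def2-TZVP has -52.3 kcal/mol, 0.4 kcal/mol away, inside the margin.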